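`[CH2:9]=[N+:2]=[N-:1].C[Si](C)(C)C[C:7]#[CH:6]>>C[Si](C)(C)C[C:7]1=[CH:6][CH2:9][N:2]=[N:1]1`

`[CH2:9]=[N+:2]=[N-:1].O=[N+]([O-])c1ccc([C:7]#[CH:6])cc1>>O=[N+]([O-])c1ccc([C:7]2=[CH:6][CH2:9][N:2]=[N:1]2)cc1`

Each of the two reactions drawn here, read from left to right, is a 1,3-dipolar cycloaddition of a diazo compound to an alkyne.

One change separates the two structures: the group on C7. In the (trimethylsilyl)methyl member, C7 carries a methylene whose other bond goes to a silicon with three methyl groups. In the 4-nitrophenyl member, C7 is bonded straight to a benzene ring with a nitro group at the para position. Either way the varied group stands on a reacting atom: C7 gains a bond. The other alkyne carbon, C6, is terminal and carries one hydrogen. The partner in both reactions is diazomethane: C9 is its carbon, with two hydrogens, N2 the central nitrogen with a formal positive charge, and N1 the terminal nitrogen with a formal negative charge. Two bonds form, C9-C6 and N1-C7, joining the ends of the diazo unit to the two alkyne carbons. No bond breaks as drawn. C9-N2 drops to a single bond, and C6-C7 drops to a double bond. The product has N2-N1 drawn as a double bond. Each product is a five-membered ring of C7, C6, C9, N2 and N1, with C9 as a ring methylene and the varied group on C7, next to N1 and C6.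

Gaps of 1.0 kcal/mol or less are left uncalled; for either member a barrier is the height above the separated molecules; all barriers here are electronic energies from one level, B3LYP-D3(BJ)/def2-SVP; no structure is optimised anew in the solvent model: the geometries are the gas-phase ones.

The barriers in the gas phase are 13.5 kcal/mol for the (trimethylsilyl)methyl member and 10.3 kcal/mol for the 4-nitrophenyl member; between the two lies a gap of 3.2 kcal/mol, the 4-nitrophenyl member being the lower.

In a conductor-like polarizable continuum model of acetonitrile, the (trimethylsilyl)methyl member has a barrier of 15.2 kcal/mol and the 4-nitrophenyl member one of 9.3 kcal/mol; the gap is 5.9 kcal/mol, and the lower barrier is the 4-nitrophenyl member's.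

Going from the gas phase to the conductor-like model of acetonitrile, the barrier of the (trimethylsilyl)methyl member moves by +1.7 kcal/mol, that of the 4-nitrophenyl member by -1.0 kcal/mol; the gap, the 4-nitrophenyl member's barrier less the (trimethylsilyl)methyl member's, goes from -3.2 kcal/mol to -5.9 kcal/mol: a move of 2.7 kcal/mol.

Across 326 counted pairs of 312 reactions in this class, a barrier's move has a median size of 1.5 kcal/mol, a gap's move one of 0.6 kcal/mol, and eight of ten gaps move by no more than 1.4 kcal/mol; 225 of the pairs have a gap that is called in the gas phase: in the conductor-like model of acetonitrile the order is kept in 203 of these, turned round in 1 and too close to call in 21; the count holds this pair too.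

If a further pair of this class is in question, the gap in the conductor-like model of acetonitrile is estimated as the gap in the gas phase, plus or minus 1.4 kcal/mol in eight cases of ten; against a gap's 0.6 kcal/mol, a barrier's own median move is 1.5 kcal/mol: twice as much or more; the 1.4 kcal/mol comes from the spread of the gaps' moves and holds nothing of the error of the continuum model.

This pair's own move of the gap, 2.7 kcal/mol, lies beyond the 1.4 kcal/mol of eight in ten; the order of the two holds, with the 4-nitrophenyl member the lower in the gas phase as in the conductor-like model of acetonitrile.

How often such an estimate holds was counted on some computed cases of the class; for further cases it may hold less often.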